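How high is the barrier when this ring closes across itself, and what margin should I keep on a further step of its kind?

Take it from the groups on the ring as drawn: `C[c:3]1[c:6](N)[n:4]o[cH:1]1>>C[C:3]1=[C:6](N)[N:4]2O[C@H:1]21`. This step is classed by the bonds that change in it: a carbon-nitrogen bond forms, an aromatic carbon-carbon bond becomes a double bond, an aromatic carbon-carbon bond becomes a single bond, an aromatic carbon-nitrogen bond becomes a single bond, an aromatic carbon-oxygen bond becomes a single bond and an aromatic nitrogen-oxygen bond becomes a single bond; the other members are steps that start from one molecule, taken from two public data sets and computed anew, that share this pattern. Membership goes by the changing bonds and by which of them share an atom, not by what else the molecule bears; the largest member has 10 non-hydrogen atoms.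

In the reactant, a five-membered ring with aromatic bonds throughout, the methyl group sits on C3 and the amino group on the neighbouring C6. C1 carries a hydrogen. N4 carries no substituent, and the one ring oxygen links it to C1, which places C1 and N4 two bonds apart through that oxygen. The new bond is C1-N4, drawn across the ring. C3-C1 drops to a single bond, C6-N4 drops to a single bond, and C6-C3 rises to a double bond. The two ring bonds at the oxygen also give up their aromatic order and stand as single bonds. The product has two new rings that share C1-N4: a three-membered ring of C1, N4 and the oxygen, and a four-membered ring of C1, C3, C6 and N4. C1 now bears the hydrogen, the oxygen, N4 and C3, and is a stereocentre as drawn. N4 bears the oxygen, C1 and C6, each by a single bond. The new double bond has the methyl group at its C3 end and the amino group at its C6 end.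

One level throughout, B3LYP-D3(BJ)/def2-SVP, geometries and harmonic frequencies included; 298.15 K, an ideal gas at 1 atm; in this class one molecule passes through the saddle point; each barrier is taken from the minimum at the reactant end of the path. A Gibbs free energy of activation adds to the electronic barrier the changes in zero-point energy, thermal enthalpy and, times minus the temperature, entropy. In electronic energy the barrier is 95.3 kcal/mol, in free energy 91.2 kcal/mol: this step's correction comes to -4.1 kcal/mol. By itself the entropy term is -1.1 kcal/mol: on one molecule's way to the saddle point, translation and nearly all rotation stay as they were. -3.5 kcal/mol is the median correction over 32 of the class's steps, and -4.0 kcal/mol to -2.4 kcal/mol holds four in five of them; the step told here lies under that range. For a further step of the class: its electronic barrier less 3.5 kcal/mol, margin 1.1 kcal/mol: enough in at least four of five counted steps. 95.3 kcal/mol less 3.5 kcal/mol leaves 91.8 kcal/mol; computed: 91.2 kcal/mol; the gap, 0.6 kcal/mol, lies inside the margin; the margin is the longer of that range's two sides from the median, so a step beyond the end nearer the median can still lie inside it.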